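`[cH:2]1[cH:7][cH:10][n:5][n:11][cH:6]1.N#CC[CH:8]=[CH2:4]`

Two bonds have to be made: C10-C4 and C6-C8. No bond has to be broken outright. The step as drawn is `[cH:2]1[cH:7][cH:10][n:5][n:11][cH:6]1.N#CC[CH:8]=[CH2:4]>>N#CC[C@H:8]1[C@@H:6]2[CH:2]=[CH:7][C@@H:10]([N:5]=[N:11]2)[CH2:4]1`. As drawn, from left to right, this step is a Diels-Alder reaction of an azine with an alkene or allene.

I walk round the ring of `[cH:2]1[cH:7][cH:10][n:5][n:11][cH:6]1`: C2, C7, C10, N5, N11, C6, and back to C2. That is six atoms. C10 and C6 are the two ring carbons bonded to nitrogen, C10 to N5 and C6 to N11. Now the partner, `[CH2:4]=[CH:8]CC#N`. Its alkene carbons are C8 and C4. C8 bears the methylene that carries the cyano group. C4 is the terminal carbon. So C4 goes to C10, and C8 goes to C6.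

Next I compare the two drawn sides. C4-C8 drops to a single bond. C2-C7 rises to a double bond. N5-N11 rises to a double bond. C10-N5, N11-C6, C7-C10 and C2-C6 each drop to a single bond. I count the links in the product. C6 and C10 are bridgeheads, joined by three links of two atoms each: C2-C7, N5-N11 and C4-C8. That settles the structures.

Now the energies. The saddle point and the minima on both sides were optimised at B3LYP-D3(BJ)/def2-SVP. Every other level here is a single point on those structures. What does each of these levels do to the barrier? Which way does each shift go, and how large is it? What does each level give for the reaction energy?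

One convention from here on: energies are given in electronic energy at B3LYP-D3(BJ)/def2-SVP in the gas phase and a barrier is counted from the separated molecules, unless something else is named.

I take the shifts in turn. Going from B3LYP-D3(BJ)/def2-SVP to B3LYP/6-31G(d)//B3LYP-D3(BJ)/def2-SVP, in electronic energy in the gas phase, raises the barrier, counted from the separated molecules, by 8.5 kcal/mol. Now the remaining level. Going from B3LYP-D3(BJ)/def2-SVP to ωB97M-V/def2-TZVP//B3LYP-D3(BJ)/def2-SVP, in electronic energy in the gas phase, raises the barrier, counted from the separated molecules, by 3.0 kcal/mol.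

With both shifts in hand, I write down the barriers themselves. One set of structures, the saddle point and the minima on both sides as optimised at B3LYP-D3(BJ)/def2-SVP, gives a barrier in electronic energy above the separated molecules in the gas phase of 22.5 kcal/mol at B3LYP-D3(BJ)/def2-SVP, 31.0 kcal/mol at B3LYP/6-31G(d) and 25.5 kcal/mol at ωB97M-V/def2-TZVP.

That leaves the two ends of the step. I begin with a reaction energy of -9.7 kcal/mol at B3LYP-D3(BJ)/def2-SVP in the gas phase, in electronic energy, between the separate, relaxed molecules of the two sides. Then I note a reaction energy of -2.5 kcal/mol at B3LYP/6-31G(d)//B3LYP-D3(BJ)/def2-SVP in the gas phase, in electronic energy, between the separate, relaxed molecules of the two sides. The last entry is a reaction energy of -13.6 kcal/mol at ωB97M-V/def2-TZVP//B3LYP-D3(BJ)/def2-SVP in the gas phase, in electronic energy, between the separate, relaxed molecules of the two sides.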